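What the forecaster had to go on was the two drawn structures, the list of bonds that change, and the level and medium at which the question was put. What it did not have was any number from the calculation: no length, no bond order, no energy. The case is therefore a clean test of reading a barrier and a saddle-point geometry from structures alone.

The structures themselves are quickly described: partner A is `[CH2:8]=[CH:2][C:4](=[CH2:5])C`, which bears C2, C4, C5 and C8, and partner B is `O=C1CC[CH:3]=[C:1]1Br`, which bears C1 and C3. In partner A a methyl group stands on C4, and the four carbons C8, C2, C4 and C5 run as two conjugated double bonds. In partner B the double bond C3-C1 lies in a five-membered ring next to a carbonyl group; C1 carries bromine and C3 carries a hydrogen. The bonds C8-C3 and C5-C1 form, and a new six-membered ring is fused onto the ketone ring in `CC1=CC[C@H]2CCC(=O)[C@@]2(Br)C1`. The whole change reads `C[C:4]([CH:2]=[CH2:8])=[CH2:5].O=C1CC[CH:3]=[C:1]1Br>>C[C:4]1=[CH:2][CH2:8][C@H:3]2CCC(=O)[C@@:1]2(Br)[CH2:5]1`.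

The forecaster reasoned that the carbonyl group polarises the double bond of the ring ketone toward its beta carbon. It reasoned that this carbon, bearing only hydrogen, would be the easier place to attach a new bond. The alpha carbon, which bears bromine and the carbonyl carbon and ends up quaternary, was expected to accept its bond at greater cost. From this the forecaster concluded that the bond to the beta carbon should be the tighter of the two at the saddle point, and that the other should stay clearly longer. On the barrier, the forecaster argued that the end of the diene beside the methyl-bearing carbon would be paired with the alpha carbon against its electronic preference, and that this pairing and the bromine should make the climb costlier than for a plain diene and ring ketone. The methyl group was expected to give back a small part of that. As to the place of the saddle point on the path, the forecaster pictured it midway between the two sides.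

The optimised saddle point is an endo arrangement in which the reacting atoms form a ring of six atoms, and it has a single imaginary frequency of 485i cm-1. For the bond at the hydrogen-bearing carbon, the geometry shows C8-C3 measuring 2.06 Å at the transition state; the forecast of 2.15 Å for C8-C3 came out 0.09 Å too long, which counts as a hit. The bond at the bromine-bearing carbon appears as C5-C1 measuring 2.48 Å. The forecast of 2.50 Å for C5-C1 came out 0.02 Å too long, which counts as a hit. The same imbalance shows in the motion across the saddle point, where of the stretching of the two forming bonds in the imaginary mode, C8-C3 makes up 73%.

How far the bonding has come is a separate question from distance, and it needs a convention: charges are IAO charges and bond orders are Wiberg bond orders in the IAO basis, at B3LYP-D3(BJ)/def2-SVP. By that count, C8-C3 has covered 47% of the way to its product bond order at the transition state, while C5-C1 has covered 23% of the way to its product bond order. In the calculation, the two forming bonds have made 35% of their change in bond order on average. Regarding the place of the saddle point between the two sides, the blind forecast that the transition state would be central does not hold: the saddle point is early.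

The charge that passes between the two molecules can be stated as well: partner A has given up 0.12 e of charge at the transition state. The frontier orbitals give the direction a background, because the gap from the HOMO of partner A to the LUMO of partner B at B3LYP-D3(BJ)/def2-SVP, 4.7 eV, is smaller than the gap from the HOMO of partner B to the LUMO of partner A at B3LYP-D3(BJ)/def2-SVP, 6.3 eV.

For the energies a convention is again required: the level is PBE0-D3(BJ)/def2-SVP//B3LYP-D3(BJ)/def2-SVP in the gas phase and the energies are given in electronic energy, unless something else is named; a barrier is counted from the separated molecules. The cost of reaching the saddle-point shape is split unevenly between the molecules, in that the electronic distortion energy of partner B at B3LYP-D3(BJ)/def2-SVP in the gas phase, 12.8 kcal/mol, is smaller than that of partner A, 21.1 kcal/mol. Against this stands an electronic interaction energy of -21.0 kcal/mol between the two distorted partners at the transition state at B3LYP-D3(BJ)/def2-SVP in the gas phase. The overall change is described by a reaction energy of -54.4 kcal/mol in electronic energy between the separate, relaxed molecules of the two sides at PBE0-D3(BJ)/def2-SVP//B3LYP-D3(BJ)/def2-SVP in the gas phase. The height of the barrier depends on the functional applied to the fixed geometries; two of the single-point results are a barrier in electronic energy above the separated molecules at M06-2X/def2-TZVP//B3LYP-D3(BJ)/def2-SVP in the gas phase that comes to 19.4 kcal/mol and a barrier in electronic energy above the separated molecules at ωB97M-V/def2-TZVP//B3LYP-D3(BJ)/def2-SVP in the gas phase that comes to 19.9 kcal/mol. At the level to which the question was addressed, the calculation yields a barrier in electronic energy above the separated molecules at PBE0-D3(BJ)/def2-SVP//B3LYP-D3(BJ)/def2-SVP in the gas phase that comes to 11.0 kcal/mol. On that quantity, the blind forecast of 18.0 kcal/mol for the barrier in electronic energy above the separated molecules at PBE0-D3(BJ)/def2-SVP//B3LYP-D3(BJ)/def2-SVP in the gas phase came out 7.0 kcal/mol too high. This step's reaction energy is better taken from ωB97M-V/def2-TZVP, which on the same geometries gives -45.2 kcal/mol.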